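Note to self, starting with the groups on the reacting atoms as drawn: `C1C[N+:8]([O-:6])=[CH:4]C1.C[N:9]=[CH2:7]>>C[N:9]1[C@@H:4]2CCC[N:8]2[O:6][CH2:7]1`.

The step drawn here, read from left to right, is a 1,3-dipolar cycloaddition of a nitrone to an imine.

On the nitrone side, C4 carries one hydrogen and a ring methylene, and it is double-bonded to N8. N8 sits in a five-membered ring with a formal plus charge, and it holds O6, which has a formal minus charge. On the imine side, N9 carries a methyl group, and C7 is a methylene end double-bonded to N9. Two bonds form: C4-N9 and O6-C7. C4-N8 drops to a single bond, and N9-C7 drops to a single bond. The product has no formal charges. Its new five-membered ring runs through C4, N8, O6, C7 and N9, and it shares C4-N8 with the ring of the nitrone. C4 is now a stereocentre, with its configuration as drawn.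

Each barrier stands above the separated molecules; the level is B3LYP-D3(BJ)/def2-SVP throughout, and the kind of energy is electronic; the geometries are those optimised in the gas phase, and a solvent model enters by single-point energies on them. In the gas phase this step's barrier is 6.3 kcal/mol; in a conductor-like polarizable continuum model of acetonitrile it is 9.6 kcal/mol; the shift with the change of medium is +3.3 kcal/mol. Among the steps counted for the class, 63 in all, the shifts centre on a median of +3.7 kcal/mol, with eight of ten inside +2.4 kcal/mol to +4.8 kcal/mol; this step, itself counted, lies within that span. If a further step of this class is in question, add 3.7 kcal/mol to the value in the gas phase, and the result estimates that step's barrier in the conductor-like model of acetonitrile; that estimate has a margin of 1.3 kcal/mol (so far does the span reach from its median); such a margin leaves the continuum model's own error aside. For the step at hand, 6.3 kcal/mol plus 3.7 kcal/mol gives 10.0 kcal/mol; the calculation in the conductor-like model of acetonitrile gives 9.6 kcal/mol; the two lie 0.4 kcal/mol apart, inside the margin; the barrier in the gas phase, left as it is, lies 3.3 kcal/mol from the value computed in the conductor-like model of acetonitrile.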